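We start with the groups on the reacting atoms in `c1coc(/[CH:8]=[CH:3]/[CH:1]=[CH2:2])c1.FC(F)[CH:7]=[O:5]>>FC(F)[C@H:7]1[CH2:2][CH:1]=[CH:3][C@H:8](c2ccco2)[O:5]1`. The furan ring sits on C8, at one end of the four-carbon chain, and C2 at the other end is a bare methylene end. The difluoromethyl group sits on C7, the carbon of the aldehyde, and O5 is that carbon's oxygen. C2-C7 and C8-O5 are the two new bonds, and a six-membered ring closes through them. C7-O5, C1-C2 and C3-C8 drop to single bonds, and C1-C3 rises to a double bond.

As drawn, from left to right, this step is a hetero-Diels-Alder reaction of a diene with a heterodienophile.

The forecaster reasoned that the difluoromethyl group would draw electron density from the carbonyl and make C7 a good electrophile. It thought that the furan ring would donate into the diene. The forecaster expected this match to bring the barrier down from that of a plain aldehyde. The forecaster reasoned that three pi bonds would be traded for two sigma bonds and a new carbon-carbon pi bond. A carbonyl partner should release less energy than an all-carbon one. The fluorinated aldehyde should gain from becoming tetrahedral. The product should lose the conjugation between the furan ring and the diene. The forecaster concluded that the reaction would run downhill.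

Now to the energies. The level is ωB97M-V/def2-TZVP//B3LYP-D3(BJ)/def2-SVP in the gas phase, the energies are given in electronic energy and a barrier is counted from the separated molecules, unless something else is named. For the exo transition state, whose reacting atoms form a ring of six, the calculation gives a 17.1 kcal/mol barrier at ωB97M-V/def2-TZVP//B3LYP-D3(BJ)/def2-SVP in the gas phase, in electronic energy, above the separated molecules. The blind forecast of 21.0 kcal/mol for the barrier in electronic energy above the separated molecules at ωB97M-V/def2-TZVP//B3LYP-D3(BJ)/def2-SVP in the gas phase was 3.9 kcal/mol too high.

Let us change the kind of energy. Zero-point energy is the vibrational energy that a molecule keeps even in its lowest state. Counting it, we write a 19.2 kcal/mol barrier at ωB97M-V/def2-TZVP//B3LYP-D3(BJ)/def2-SVP in the gas phase, in electronic energy with zero-point energy, above the separated molecules. In enthalpy we have an 18.2 kcal/mol barrier at ωB97M-V/def2-TZVP//B3LYP-D3(BJ)/def2-SVP in the gas phase, in enthalpy, above the separated molecules. For free energy the board shows a 33.4 kcal/mol barrier at ωB97M-V/def2-TZVP//B3LYP-D3(BJ)/def2-SVP in the gas phase, in free energy (low modes after Grimme, 1 atm), above the separated molecules. A change of standard state gives us a 31.5 kcal/mol barrier at ωB97M-V/def2-TZVP//B3LYP-D3(BJ)/def2-SVP in the gas phase, in free energy (low modes after Grimme, 1 M), above the separated molecules.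

Now we keep the geometries and change the level. On the geometries optimised at B3LYP-D3(BJ)/def2-SVP, the saddle point's and those of the minima on both sides, the barrier in electronic energy above the separated molecules in the gas phase comes to 10.9 kcal/mol at B3LYP-D3(BJ)/def2-SVP, 16.8 kcal/mol at B3LYP/6-31G(d), 9.9 kcal/mol at B3LYP-D3(BJ)/6-31G(d), 15.2 kcal/mol at B3LYP-D3(BJ)/def2-TZVP and 17.1 kcal/mol at ωB97M-V/def2-TZVP. Beside that row we write a shift. With B3LYP-D3(BJ)/def2-SVP as the reference, B3LYP-D3(BJ)/def2-TZVP//B3LYP-D3(BJ)/def2-SVP gives a barrier, counted from the separated molecules, that is 4.3 kcal/mol higher, in electronic energy in the gas phase.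

Last we add a continuum medium. Going from the gas phase to a conductor-like polarizable continuum model of acetonitrile at B3LYP-D3(BJ)/def2-SVP, in electronic energy, moves the barrier, counted from the separated molecules, by 0.4 kcal/mol: the two values count as about the same.

Where does the step lead? The path ends with a reaction energy of -25.1 kcal/mol at ωB97M-V/def2-TZVP//B3LYP-D3(BJ)/def2-SVP in the gas phase, in electronic energy, between the minima at the two ends of the path. The calculation gives a reaction energy of -30.6 kcal/mol at ωB97M-V/def2-TZVP//B3LYP-D3(BJ)/def2-SVP in the gas phase, in electronic energy, between the separate, relaxed molecules of the two sides. The blind forecast of -22.0 kcal/mol for the reaction energy in electronic energy between the separate, relaxed molecules of the two sides at ωB97M-V/def2-TZVP//B3LYP-D3(BJ)/def2-SVP in the gas phase was 8.6 kcal/mol too high.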